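The forecaster could see the two drawn structures, the list of bonds that change, and the kind of calculation that was to follow. It could see no energy, no length and no charge from that calculation. The reactant is `C/[C-:4]=[C:9](\N)[N@H+:1](N)[CH2:2]C`, and the product is `C/[C:4](=[C:9](\N)[NH:1]N)[CH2:2]C`.

What do the drawings alone say? C4 carries a formal negative charge and N1 a formal positive one, and C9 stands between them, bonded to both. N1 bears a hydrogen, an amino group and the ethyl group, whose methylene carbon is C2. C4 bears a methyl group, and C9 bears an amino group of its own. On the way to the product C2-N1 breaks and C2-C4 forms. The ethyl group thus moves from the nitrogen to the carbon, and the product is drawn with no formal charges at all.

How high did the forecaster think the hurdle would be? The forecaster reasoned that the migrating carbon would have to pass over C9 while partly bonded to both ends. It reasoned that a saturated carbon in such a shift could not use both lobes of its orbital well, so that the shift should be costly in itself. The forecaster thought that the amino groups would spread the positive charge and steady the reactant, which should add to the hurdle, but that premise is mistaken: N1 is a saturated ammonium nitrogen, with no empty p orbital to accept their lone pairs. The methyl group on C4 was expected to unsettle the carbanion somewhat and to help a bit.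

What did it picture at the top of the path? The forecaster pictured a bridged arrangement of three centres, with both changing bonds stretched beyond ordinary single bonds. It expected the forming bond to be the longer of the two. The forecaster judged that both bonds would be about equally far along, so that the transition state should lie midway along the path.

Now to the calculation, and to the geometry as its opening question. The ethyl carbon starts out bound to nitrogen, with C2-N1 measuring 1.50 Å at the reactant end of the path. At the saddle point the optimised structure has C2-N1 measuring 2.05 Å at the transition state. On this breaking bond, the forecast of 2.15 Å for C2-N1 came out 0.10 Å too long, which counts as a hit.

Where is the carbon end by then? The same structure shows C2-C4 measuring 2.41 Å. The forecast of 2.30 Å for C2-C4 came out 0.11 Å too short, which counts as a hit. The finished bond has C2-C4 measuring 1.51 Å at the product end of the path.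

What moves in the mode that carries the molecule across? The saddle point has a single imaginary frequency of 494i cm-1. Within that mode, C2-N1 makes up 73% of the stretching of the two forming and breaking bonds in the imaginary mode, and C2-C4 makes up 27% of the stretching of the two forming and breaking bonds in the imaginary mode.

How far have the bonds come in terms of bond order? A word on the measure belongs here: the charges are IAO charges and the bond orders are of Wiberg's kind, in the IAO basis, at B3LYP-D3(BJ)/def2-SVP. By this measure the transition state carries a C2-N1 bond order of 0.42 at the transition state and a C2-C4 bond order of 0.40. For each bond by itself, C2-N1 has made 55% of its change in bond order, and C2-C4 has made 39% of its change in bond order. For the pair, the two forming and breaking bonds have made 47% of their change in bond order on average. As to the place of the saddle point along the path, the blind forecast that the transition state would be central holds: the transition state is central.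

What do the charges on the two ends do meanwhile? The carbanion carbon begins with a charge of -0.36 e on C4 at the reactant end of the path and the nitrogen with a charge of 0.01 e on N1. At the top the computed values are a charge of -0.31 e on C4 at the transition state and a charge of -0.13 e on N1.

What remains is the energy. The convention comes before any value: energies are given in electronic energy at ωB97M-V/def2-TZVP//B3LYP-D3(BJ)/def2-SVP in the gas phase, unless something else is named, and a barrier is counted from the minimum at the reactant end of the path. As to the course of the path, the path runs in one stage. From end to end the step has a reaction energy in electronic energy between the minima at the two ends of the path at ωB97M-V/def2-TZVP//B3LYP-D3(BJ)/def2-SVP in the gas phase that comes to -62.8 kcal/mol. The climb to the saddle point is a barrier in electronic energy above the minimum at the reactant end of the path at ωB97M-V/def2-TZVP//B3LYP-D3(BJ)/def2-SVP in the gas phase that comes to 47.9 kcal/mol. Concerning that height, the blind forecast of 30.0 kcal/mol for the barrier in electronic energy above the minimum at the reactant end of the path at ωB97M-V/def2-TZVP//B3LYP-D3(BJ)/def2-SVP in the gas phase came out 17.9 kcal/mol too low.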